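As drawn, `C[Si](C)(C)O[C:4]#[C:8][CH2:3][O:2][CH:7]=[CH2:5]` carries a trimethylsilyloxy group on C4, one end of the triple bond between C4 and C8. The other alkyne carbon, C8, is joined to the methylene C3, which is bound to the ether oxygen O2. O2 in turn bears a vinyl group made of C7 and the terminal methylene C5. These six atoms can close a ring of six atoms at the transition state. C5-C4 forms and O2-C3 breaks. C7-O2 and C3-C8 rise to double bonds, C4-C8 drops from a triple to a double bond, and C5-C7 drops to a single bond. What results is `C[Si](C)(C)O[C:4]([CH2:5][CH:7]=[O:2])=[C:8]=[CH2:3]`, an aldehyde whose chain hangs on C4 of a silyloxy-substituted allene.

The forecaster reasoned that the silyloxy oxygen should feed electron density into the alkyne. It mistook C4 for the alkyne's nucleophilic end, which is really C8, and reasoned that the vinyl terminus would likewise be the nucleophilic end of its double bond, so that on this premise the new bond would join two like-minded centres with scant help from charge transfer. The barrier was therefore expected near the usual value for this type of shift, and the forecaster thought that bending the linear alkyne into the ring might add something. On the energy of reaction, the forecaster argued that the new carbonyl group should pay for the exchange of bonds. It thought that the cumulated allene would take some of this back, and that the silyloxy group would give up part of its conjugation.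

A convention comes before any energy: what follows is electronic energy at ωB97M-V/def2-TZVP on geometries from B3LYP-D3(BJ)/def2-SVP in the gas phase wherever nothing else is named, with each barrier counted from the reactant at its lowest located minimum. For the saddle point the calculation finds a barrier of 30.5 kcal/mol in electronic energy above the reactant at its lowest located minimum at ωB97M-V/def2-TZVP//B3LYP-D3(BJ)/def2-SVP in the gas phase. With respect to this height, the blind forecast of 31.0 kcal/mol for the barrier in electronic energy above the reactant at its lowest located minimum at ωB97M-V/def2-TZVP//B3LYP-D3(BJ)/def2-SVP in the gas phase was 0.5 kcal/mol too high, which counts as a hit. On the balance between the two sides: the blind forecast of -14.0 kcal/mol for the reaction energy in electronic energy between the separate, relaxed molecules of the two sides at ωB97M-V/def2-TZVP//B3LYP-D3(BJ)/def2-SVP in the gas phase was 10.2 kcal/mol too high.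

The same saddle point carries other values once the kind of energy is changed. As a start, going from electronic energy to electronic energy with zero-point energy at B3LYP-D3(BJ)/def2-SVP in the gas phase lowers the barrier, counted from the reactant at its lowest located minimum, by 2.1 kcal/mol. For the thermal step beyond that, going from electronic energy to enthalpy at B3LYP-D3(BJ)/def2-SVP in the gas phase lowers the barrier, counted from the reactant at its lowest located minimum, by 2.4 kcal/mol. The harmonic treatment yields a barrier of 29.1 kcal/mol in free energy (harmonic, 1 atm) above the reactant at its lowest located minimum at ωB97M-V/def2-TZVP//B3LYP-D3(BJ)/def2-SVP in the gas phase. In the treatment of low modes after Grimme, the entropy of each vibration lies between that of a harmonic oscillator and that of a free rotor, closer to the rotor the softer the vibration, while zero-point energy and enthalpy stay harmonic. Treated in this way, the step has a barrier of 28.8 kcal/mol in free energy (low modes after Grimme, 1 atm) above the reactant at its lowest located minimum at ωB97M-V/def2-TZVP//B3LYP-D3(BJ)/def2-SVP in the gas phase. At the other standard state the result is a barrier of 28.8 kcal/mol in free energy (low modes after Grimme, 1 M) above the reactant at its lowest located minimum at ωB97M-V/def2-TZVP//B3LYP-D3(BJ)/def2-SVP in the gas phase.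

There remains the starting point of the count, and from the end of the path itself the calculation has a barrier of 30.5 kcal/mol in electronic energy above the minimum at the reactant end of the path at ωB97M-V/def2-TZVP//B3LYP-D3(BJ)/def2-SVP in the gas phase.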